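We start with what the forecaster can see: the structures, the bonds that change, the level and the medium. It sees no number from the calculation. We write the step on the board as it was given: `CC(C)[C:2]#[N+:9][O-:3].CS[C:4]#[CH:1]>>CS[c:4]1[c:2](C(C)C)[n:9][o:3][cH:1]1`. As drawn, from left to right, this step is a 1,3-dipolar cycloaddition of a nitrile oxide to an alkyne. Partner A is `CC(C)[C:2]#[N+:9][O-:3]`, which bears C2, O3 and N9, and partner B is `[CH:1]#[C:4]SC`, which bears C1 and C4.

Let us read the drawing slowly. On partner A, C2 carries the isopropyl group and is joined to N9 by a triple bond, and N9 is joined to O3, which bears the negative formal charge. On partner B, C4 carries the methylthio group and C1 carries the hydrogen, with a triple bond between them. Two bonds form, C2-C4 and O3-C1, and the product holds a five-membered ring of C4, C2, N9, O3 and C1.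

The forecaster reasoned that the step would release a great deal of energy because two pi bonds were traded for two sigma bonds. It concluded that the transition state should sit early, with both forming bonds still long. It thought that C2 was the electrophilic end of the dipole. It reasoned that the methylthio group pushed electron density onto C1. The forecaster judged the pairing of C2 with C4 electronically less favoured, so it expected a barrier somewhat above that of a well-matched pair, counted from the complex of the two partners. It assumed that the dipole carbon was the more reactive end. It expected C2-C4 to be the shorter forming bond at the transition state, and it expected O3-C1 to stand noticeably longer.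

Now we turn to the calculation. The optimised saddle point has a single imaginary frequency of 413i cm-1, and along the path the bonds change in one stage. The carbon end comes next: the structure shows C2-C4 at 2.29 Å at the transition state. The forecast of 2.15 Å for C2-C4 was 0.14 Å too short, which counts as a hit. For the oxygen end we read O3-C1 at 2.24 Å. The forecast of 2.40 Å for O3-C1 was 0.16 Å too long. We can hold these against the finished ring, which has C2-C4 at 1.44 Å at the product end of the path and O3-C1 at 1.35 Å.

We need a measure for the bonds, and charges are IAO charges and bond orders are Wiberg bond orders in the IAO basis, at B3LYP-D3(BJ)/def2-SVP. The two forming bonds stand at a C2-C4 bond order of 0.24 at the transition state and an O3-C1 bond order of 0.23. C2-C4 has made 21% of its change in bond order, and O3-C1 has made 20% of its change in bond order. On average the two forming bonds stand at 20% of their change in bond order. On the look of this saddle point, the blind forecast that the transition state would be early holds: this is an early transition state. In the motion across the saddle, C2-C4 makes up 62% of the stretching of the two forming bonds in the imaginary mode, and O3-C1 makes up 38% of the stretching of the two forming bonds in the imaginary mode. The bonds that the two partners bring along stand at an N9-O3 bond order of 1.40 at the transition state, a C2-N9 bond order of 2.16 and a C4-C1 bond order of 2.52.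

What of the frontier orbitals on the two partners? The gap from the HOMO of partner A to the LUMO of partner B at B3LYP-D3(BJ)/def2-SVP, 6.6 eV, and the gap from the HOMO of partner B to the LUMO of partner A at B3LYP-D3(BJ)/def2-SVP, 6.8 eV, are about the same. Charge flow between them is the next item on the board: partner A has given up 0.04 e of charge at the transition state, and partner B has taken up 0.04 e of charge at the transition state.

Now the energies, and we keep one convention on the board: unless something else is named, an energy here is an electronic energy with zero-point energy at ωB97M-V/def2-TZVP on geometries from B3LYP-D3(BJ)/def2-SVP in the gas phase and a barrier is counted from the complex of the two partners. The whole step comes with a -72.9 kcal/mol reaction energy at ωB97M-V/def2-TZVP//B3LYP-D3(BJ)/def2-SVP in the gas phase, in electronic energy with zero-point energy, between the minima at the two ends of the path. How high is the climb? One set of structures, the saddle point and the minima on both sides as optimised at B3LYP-D3(BJ)/def2-SVP, gives a barrier in electronic energy with zero-point energy above the complex of the two partners in the gas phase of 14.8 kcal/mol at B3LYP-D3(BJ)/def2-SVP, 18.1 kcal/mol at M06-2X/6-31G(d), 15.5 kcal/mol at PBE0-D3(BJ)/def2-TZVP, 18.1 kcal/mol at ωB97X-D/def2-SVP and 17.6 kcal/mol at ωB97M-V/def2-TZVP. The blind forecast of 14.5 kcal/mol for the barrier in electronic energy with zero-point energy above the complex of the two partners at ωB97M-V/def2-TZVP//B3LYP-D3(BJ)/def2-SVP in the gas phase was 3.1 kcal/mol too low.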